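`C[C:2]1=[CH:5][CH:4]=[CH:6]C1.FC(F)(F)[CH:7]=[O:1]`

Trade the methyl group on C2 of a cyclopentadiene for a methoxycarbonyl group: what does that one swap do to its addition to trifluoroacetaldehyde? The methyl member is `C[C:2]1=[CH:5][CH:4]=[CH:6]C1.FC(F)(F)[CH:7]=[O:1]>>C[C@:2]12C[C@H:6]([CH:4]=[CH:5]1)[C@H:7](C(F)(F)F)[O:1]2`, and the methoxycarbonyl member is `COC(=O)[C:2]1=[CH:5][CH:4]=[CH:6]C1.FC(F)(F)[CH:7]=[O:1]>>COC(=O)[C@@:2]12C[C@@H:6]([CH:4]=[CH:5]1)[C@@H:7](C(F)(F)F)[O:1]2`. Everything else in the two reactions is identical.

Read the bonds off the drawings. C6 of the diene bonds to C7, the aldehyde carbon. C2 bonds to O1, the aldehyde oxygen. Two new bonds form, and C7-O1 drops to a single bond. Inside the five-membered ring, C4-C5 rises to a double bond, while C6-C4 and C5-C2 drop to single bonds. The group that was swapped therefore sits directly on C2, an atom that takes on a new bond, and it lies at the opposite end of the diene from C6.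

That leaves three questions for the bench chemist. How high is the barrier with each group? What happens at C2-O1, right beside the swap? And what happens at C6-C7, at the other end of the diene?

The barrier comes before the bonds. Unless something else is named, an energy here is an electronic energy at ωB97M-V/def2-TZVP on geometries from B3LYP-D3(BJ)/def2-SVP in the gas phase, and a barrier is counted from the separated molecules. In the calculation, going from the methyl member to the methoxycarbonyl member raises the barrier in electronic energy above the separated molecules at ωB97M-V/def2-TZVP//B3LYP-D3(BJ)/def2-SVP in the gas phase by 6.6 kcal/mol, from 6.8 kcal/mol to 13.4 kcal/mol.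

Now the two transition states. The methyl one is endo, and its reacting atoms form a ring of six. The methoxycarbonyl one is endo and s-trans, also with a ring of six.

Start at the carbon carrying the group. In the optimised structures, C2-O1 at the transition state of the methoxycarbonyl member, 2.16 Å, is shorter than that bond at the transition state of the methyl member, 2.21 Å. Then move across to the unsubstituted end of the diene, where C6-C7 at the transition state of the methoxycarbonyl member, 1.90 Å, is shorter than that bond at the transition state of the methyl member, 1.94 Å.

Which of the two new bonds has come further in each reaction? Bond orders are Wiberg bond orders in the IAO basis, at B3LYP-D3(BJ)/def2-SVP. C6-C7 is further along than C2-O1 at the transition state of the methyl member, and C6-C7 is further along than C2-O1 at the transition state of the methoxycarbonyl member. Set side by side, the two members are about the same in the share of its change in bond order that C6-C7 has made and the share of its change in bond order that C2-O1 has made, all at the transition state.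

Where does each reaction end up once the new ring is closed? For the finished products, the reaction energy in electronic energy between the separate, relaxed molecules of the two sides at ωB97M-V/def2-TZVP//B3LYP-D3(BJ)/def2-SVP in the gas phase for the methyl member, -22.4 kcal/mol, is lower than that for the methoxycarbonyl member, -14.6 kcal/mol.

A final check on the two barriers: the barrier in electronic energy above the separated molecules at B3LYP-D3(BJ)/def2-SVP in the gas phase for the methyl member, 2.8 kcal/mol, is lower than that for the methoxycarbonyl member, 9.5 kcal/mol.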